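At the reactant end of the path, every bond stands as drawn on the left of `CC(=O)[C:4]1=[CH:7][CH2:11][CH2:8][CH:2]=[C:10]1C.Cl[C:5]#[CH:1]>>CC(=O)[c:4]1[cH:7][cH:11][cH:8][cH:2][c:10]1C.Cl[CH:5]=[CH2:1]`. As drawn, from left to right, this step is a transfer of two hydrogens from a cyclohexadiene to an alkyne, drawn as one step.

The ring molecule has six carbon atoms in its ring. The acetyl group stands on C4 and the methyl group on C10, and these two atoms are bonded to each other. C4 carries a double bond to C7, and C10 carries a double bond to C2. The other two ring atoms, C11 and C8, are neighbours: C11 holds H11 and C8 holds H8. In the alkyne, a triple bond joins C5, which bears the chlorine, to C1, which bears a hydrogen.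

Reading the two sides of the drawing against each other gives the bonds that must change. Two bonds break, H11-C11 and C8-H8, and two form, H11-C1 and H8-C5. H11 passes from C11 to C1, and H8 passes from C8 to C5. C11 and C8 are adjacent, so the two hydrogens leave neighbouring ring atoms; C1 and C5 are adjacent too, so they arrive on neighbouring alkyne atoms. On the right of the drawing, the ring is a benzene ring that still carries the acetyl and methyl groups, and C1 and C5 are joined by a double bond in chloroethene.

What follows is electronic energy at B3LYP-D3(BJ)/def2-SVP in the gas phase, with each barrier counted from the complex of the two partners, wherever nothing else is named. Bond orders are Wiberg bond orders in the IAO basis.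

The atoms to watch are H11 and H8, each with its ring carbon, C11 or C8, and its alkyne carbon, C1 or C5. 24% into the stretch of the path in which the bonds change, the electronic energy at B3LYP-D3(BJ)/def2-SVP in the gas phase stands at 22.5 kcal/mol above the complex of the two partners; H11-C1 is 1.78 Å long (bond order 0.10), H8-C5 is 1.78 Å long (0.09), H11-C11 is 1.12 Å long (0.82), C8-H8 is 1.12 Å long (0.84).

Where on the path does the transition state lie? 44% of the stretch of the path in which the bonds change lies before the transition state. How high does it stand? The calculation gives a barrier that comes to 27.8 kcal/mol in electronic energy above the complex of the two partners at B3LYP-D3(BJ)/def2-SVP in the gas phase. Beside it stands a barrier that comes to 37.2 kcal/mol in electronic energy above the complex of the two partners at ωB97M-V/def2-TZVP//B3LYP-D3(BJ)/def2-SVP in the gas phase.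

How far have the four bonds moved at that point? The four forming and breaking bonds have made 31% of their change in bond order at the transition state, on average: by that measure (under 40% early, over 60% late) it is early; where it lies on the way, in per cent of the stretch, is another measure. And how do the breaking bonds stand against the forming ones there? At the transition state, H11-C11 and H11-C1 are about equally far along, and C8-H8 and H8-C5 are about equally far along at the transition state.

Do the bonds change together or one after the other? Along the path H11-C1 and H8-C5 change together, and along the path H11-C11 and C8-H8 change together. The path runs in one stage.

H11 and H8 are the atoms to look at once more, now from the side of C1 and C5. 96% into the stretch of the path in which the bonds change, the electronic energy at B3LYP-D3(BJ)/def2-SVP in the gas phase stands at 31.8 kcal/mol below the complex of the two partners; H11-C1 is 1.09 Å long (bond order 0.90), H8-C5 is 1.07 Å long (0.87), H11-C11 is 1.97 Å long (0.04), C8-H8 is 1.74 Å long (0.07). At 96% of that stretch the path is not yet at its end: the energy there lies 30.7 kcal/mol above the minimum at the product end of the path. The step carries a -62.5 kcal/mol reaction energy in electronic energy between the minima at the two ends of the path at B3LYP-D3(BJ)/def2-SVP in the gas phase.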